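The forecaster pictured a methyl group sliding from oxygen to nitrogen along a nitrogen-oxygen bond that stays in place. The drawn structures say this much: in `[H]/N=C(/C)[N:1](C)[O:5][CH3:4]` the methyl carbon C4 hangs on O5, and in `[H]/N=C(/C)[N+:1](C)([O-:5])[CH3:4]` it hangs on N1, which now carries a formal positive charge while O5 carries a formal negative one. The bond C4-N1 forms and the bond C4-O5 breaks. N1 and O5 are bonded to each other on both sides of the arrow.

How costly should such a shift be? The forecaster reasoned that separated charges in a gas-phase product would leave it above the neutral reactant, and that the barrier would have to exceed that gap. The forecaster argued that a plain methyl carbon could offer no stabilisation as a migrating fragment. To the forecaster the event should look like a displacement at carbon from the front side, which it thought costly in itself. The forecaster assumed that N1 would give up its conjugation with the neighbouring carbon-nitrogen double bond on becoming a quaternary centre, and that this would push the barrier up further.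

What should the saddle point look like? The forecaster inferred that an energetically unfavourable step would have a late transition state. It expected the carbon to bridge the two heteroatoms, with both of its partial bonds stretched beyond normal single bonds, and expected the bond to nitrogen to be the shorter of the two.

Now to the geometry of the optimised structures. C4 starts out bound to oxygen, with C4-O5 at 1.42 Å at the reactant end of the path, and it ends bound to nitrogen, with C4-N1 at 1.50 Å at the product end of the path. Between these two minima the path has a single stage, and the saddle point carries a single imaginary frequency of 913i cm-1.

Where does the methyl carbon sit at the top? On the nitrogen side the calculation finds C4-N1 at 1.79 Å at the transition state. For this distance, the forecast of 1.88 Å for C4-N1 is 0.09 Å longer than the calculated value and counts as a hit.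

The oxygen side comes next. The optimised saddle point has C4-O5 at 1.87 Å. The forecast of 1.96 Å for C4-O5 is 0.09 Å longer than the calculated value and counts as a hit.

How high is the top of the path? A convention is needed here: what follows is electronic energy at ωB97M-V/def2-TZVP on geometries from B3LYP-D3(BJ)/def2-SVP in the gas phase wherever nothing else is named, with each barrier counted from the minimum at the reactant end of the path. The product minimum is reached with a reaction energy in electronic energy between the minima at the two ends of the path at ωB97M-V/def2-TZVP//B3LYP-D3(BJ)/def2-SVP in the gas phase that comes to 20.1 kcal/mol. The climb to the saddle point comes out as a 76.0 kcal/mol barrier in electronic energy above the minimum at the reactant end of the path at ωB97M-V/def2-TZVP//B3LYP-D3(BJ)/def2-SVP in the gas phase. On the height of that climb, the blind forecast of 55.0 kcal/mol for the barrier in electronic energy above the minimum at the reactant end of the path at ωB97M-V/def2-TZVP//B3LYP-D3(BJ)/def2-SVP in the gas phase lies 21.0 kcal/mol under the calculated value.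

How far have the two bonds come at that point? Distances alone do not settle this question, and a second convention applies: by bond order is meant the Wiberg bond order in the IAO basis, by charge the IAO charge, at B3LYP-D3(BJ)/def2-SVP. The bridging carbon shows a bond order of 0.50 for C4-N1 at the transition state and a bond order of 0.40 for C4-O5. Expressed as progress, C4-N1 stands at 54% of its change in bond order, and C4-O5 stands at 63% of its change in bond order. Over the pair, the two forming and breaking bonds have made 58% of their change in bond order on average. As to the position of the saddle point along the path, the blind forecast that the transition state would be late does not hold: this is a central transition state.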